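What does this open-chain molecule become when its two ends meet, and which bonds change?

Start at the reacting atoms in the reaction as drawn, `Cl[C:2](COC/[CH:7]=[CH:9]/[CH:6]=[CH2:3])=[CH2:5]>>Cl[C@@:2]12COC[C@H:7]1[CH:9]=[CH:6][CH2:3][CH2:5]2`: C2 carries a chlorine atom and a methylene of the ether tether, and its double-bond partner C5 is a methylene end. The step drawn here, read from left to right, is an intramolecular Diels-Alder reaction.

At the far end of the tether, C7 carries one hydrogen and the other methylene attached to the oxygen atom. C7 is double-bonded to C9, C9 is singly bonded to C6, and C6 is double-bonded to C3, a second methylene end. The reactant is thus a chloroalkene and a diene joined through an ether link.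

The product is bicyclic: a six-membered all-carbon ring and a five-membered ring holding the oxygen atom share one carbon-carbon bond. C3-C5 forms and joins the two methylene ends. C7-C2 forms and is the shared bond. C9-C7, C3-C6 and C5-C2 each drop to a single bond, and C6-C9 rises to a double bond. In the product, C2 is bonded to chlorine, a tether methylene, C5 and C7. C7 is bonded to hydrogen, a tether methylene, C9 and C2.

The geometries come from B3LYP-D3(BJ)/def2-SVP and stay the same at both levels; electronic energies in the gas phase are used throughout; each reaction energy is taken between the reactant and the product, each at its lowest located minimum.

The reaction energy of this step is -28.5 kcal/mol at B3LYP/def2-SVP, -33.2 kcal/mol at B3LYP-D3(BJ)/def2-SVP; that is a shift of -4.7 kcal/mol.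

In this class, with 360 steps counted, the median shift is -5.7 kcal/mol and eight of ten fall between -7.7 kcal/mol and -2.5 kcal/mol; this step is among those counted and lies inside that span.

As to a further step of the class, the class's rule gives its reaction energy at B3LYP-D3(BJ)/def2-SVP as the one at B3LYP/def2-SVP less 5.7 kcal/mol, give or take 3.2 kcal/mol, as far as that span reaches from the median; it is the shift's spread that the margin measures: how near either level comes to the true value is another matter.

On this step: -28.5 kcal/mol less 5.7 kcal/mol gives -34.2 kcal/mol, where B3LYP-D3(BJ)/def2-SVP gives -33.2 kcal/mol; the difference, 1.0 kcal/mol, is inside the margin.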